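We put the reaction on the whiteboard as drawn: `C/[CH:8]=[CH:4]/[CH:3]=[CH2:9].C1CC1[CH:1]=[O:6]>>C[C@@H:8]1[CH:4]=[CH:3][CH2:9][O:6][C@@H:1]1C1CC1`. A methyl-substituted butadiene meets an aldehyde that bears a cyclopropyl ring, and a six-membered ring with one oxygen atom closes. Two bonds form, C8-C1 and C9-O6. Is it the carbon atom of the aldehyde group whose charge becomes more negative than any other on the way to the transition state?

In the calculation the reactant end of the path is one complex in which the two partners lie side by side.

In e, and in the order reactant end of the path, transition state, product end, the labelled atoms bear these IAO charges, at B3LYP-D3(BJ)/def2-SVP: C8 -0.11, -0.13, -0.11; C4 -0.16, -0.09, -0.13; C3 -0.13, -0.18, -0.16; C9 -0.29, -0.12, -0.04; C1 0.27, 0.16, 0.10; O6 -0.41, -0.45, -0.41.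

We look at the carbonyl carbon, the atom that holds the cyclopropyl ring on one side and the oxygen on the other: on the way to the transition state C1 has become more negative by 0.11 e: the largest such shift among the labelled atoms. At the opposite corner of the diene stands the unsubstituted methylene end, the carbon that is to be joined to the aldehyde oxygen, and the largest shift toward positive charge among the labelled atoms on the way to the transition state is C9's: 0.17 e. Of the whole shift in charge on the labelled atoms the larger part lies before the transition state.

Bond by bond, the Wiberg order (IAO basis, at B3LYP-D3(BJ)/def2-SVP) at the reactant end of the path, the transition state, the product end: C8-C1 0.00, 0.45, 0.96; C9-O6 0.01, 0.40, 0.96; C4-C3 1.10, 1.44, 1.91; C8-C4 1.84, 1.38, 1.01; C3-C9 1.90, 1.44, 1.02; C1-O6 1.86, 1.40, 0.95.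

The synchronicity at the transition state is 0.93: it is counted only over the bonds that form or break (C8-C1 and C9-O6), not over those that only change their order, and 1 would mean that all of them have gone through the same share of their change in bond order.

Each of our two atoms, the carbonyl carbon and the methylene end, is the meeting point of one new bond and one bond drawn double in the starting materials. Reactant end of the path, transition state, product end: in that order, the sum of the Wiberg orders of the changing bonds that end at one atom: C1 (C8-C1 and C1-O6): 1.86, 1.85, 1.91, all three within 0.10 of each other; C9 (C9-O6 and C3-C9): 1.91, 1.84, 1.98, the transition state's neither the lowest nor the highest of the three by as much as 0.10.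

For the endo approach, in which the reacting atoms make a ring of six at the transition state, we arrive at a barrier in electronic energy above the separated molecules at ωB97M-V/def2-TZVP//B3LYP-D3(BJ)/def2-SVP in the gas phase that comes to 28.3 kcal/mol.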